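`CO[C@:8]1(C(C)(C)C)[CH:3]=[CH:7][C:1]1=O`

A single group separates the two reactions: the ring carbon C8 carries a tert-butyl group in one member and a 4-pyridyl group in the other, while the methoxy group on C8 stays in both. The tert-butyl member is drawn as `CO[C@:8]1(C(C)(C)C)[CH:3]=[CH:7][C:1]1=O>>CO/[C:8](C(C)(C)C)=[CH:3]\[CH:7]=[C:1]=O`, and the 4-pyridyl member as `CO[C@:8]1(c2ccncc2)[CH:3]=[CH:7][C:1]1=O>>CO/[C:8](c1ccncc1)=[CH:3]\[CH:7]=[C:1]=O`. In each reactant, a four-membered ring holds C1, C7, C3 and C8; C1 bears the carbonyl oxygen, and C3 and C7 share the ring double bond. The tert-butyl group reaches C8 through a saturated carbon with three methyl groups, the 4-pyridyl group through the ring carbon opposite the nitrogen. The one bond that breaks is C1-C8, and the ring opens to a chain. As drawn, C3-C8 rises to a double bond, C7-C3 drops to a single bond and C1-C7 rises to a double bond. C8 ends as a doubly bonded carbon that keeps the methoxy group and the varied group, and C1 ends as the central carbon of a ketene. The varied group therefore stands directly on an atom that loses a bond.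

What does exchanging this group do to the barrier? How far has the breaking bond come at each transition state, what charge sits on C8 there, and where does each ring opening end?

For the energies, the level is ωB97M-V/def2-TZVP//B3LYP-D3(BJ)/def2-SVP in the gas phase and the energies are given in electronic energy, unless something else is named; a barrier is counted from the minimum at the reactant end of the path. In the calculation, going from the tert-butyl member to the 4-pyridyl member lowers the barrier in electronic energy above the minimum at the reactant end of the path at ωB97M-V/def2-TZVP//B3LYP-D3(BJ)/def2-SVP in the gas phase by 4.0 kcal/mol, from 36.4 kcal/mol to 32.4 kcal/mol.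

Now the two transition states, one member beside the other. Here charges are IAO charges and bond orders are Wiberg bond orders in the IAO basis, at B3LYP-D3(BJ)/def2-SVP. The bond to ask about is C1-C8, the one that joins the carbonyl carbon to the carbon bearing the varied group. How far has it come in each member, and what charge does its carbonyl end carry? Side by side, the two members are about the same in the share of its change in bond order that C1-C8 has made and the charge on C1, all at the transition state. The next atom to look at is C8, the carbon that carries the exchanged group. There, the charge on C8 at the transition state of the tert-butyl member, 0.15 e, is more positive than that at the transition state of the 4-pyridyl member, 0.12 e.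

Where does each open chain stand relative to its ring? The reaction energy in electronic energy between the minima at the two ends of the path at ωB97M-V/def2-TZVP//B3LYP-D3(BJ)/def2-SVP in the gas phase for the tert-butyl member, -2.8 kcal/mol, is higher than that for the 4-pyridyl member, -9.1 kcal/mol.

How far does the effect on the barrier hang on the method? The tert-butyl member has a 31.9 kcal/mol barrier in electronic energy above the minimum at the reactant end of the path at B3LYP-D3(BJ)/def2-SVP in the gas phase for the tert-butyl member. The 4-pyridyl member has a 26.0 kcal/mol barrier in electronic energy above the minimum at the reactant end of the path at B3LYP-D3(BJ)/def2-SVP in the gas phase for the 4-pyridyl member.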